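The cyclopropyl member is `C[S@:3](=[O:2])[CH2:5]/[CH:7]=[CH:4]/C1CC1>>C[S:3][O:2][C@@H:4](C1CC1)[CH:7]=[CH2:5]`, and the propanoyl member is `CCC(=O)/[CH:4]=[CH:7]/[CH2:5][S@:3](C)=[O:2]>>CCC(=O)[C@@H:4]([CH:7]=[CH2:5])[O:2][S:3]C`. The pair shown is made of two reactions of a single class: each time, from left to right as drawn, a [2,3]-sigmatropic rearrangement of an allylic sulfoxide or selenoxide (the Mislow-Evans type).

The single change between the two structures is the group on C4: a cyclopropyl ring in the cyclopropyl member, a propanoyl group in the propanoyl member. On the left-hand side of each reaction stands an allylic sulfoxide: S3 carries a methyl group, the oxygen O2 and the methylene carbon C5, and C5 is joined through C7 to C4, with a double bond between C7 and C4. On the right-hand side, C4 carries O2, O2 is bonded to S3, and C5 is a terminal methylene carbon on C7. The same changes separate the two sides in both members. The right-hand side has the new bond C4-O2, and C5-S3 is lost. C7-C5 rises to a double bond, while C4-C7 and S3-O2 each drop to a single bond. On both sides the varied group stands directly on C4, an atom whose bonds change. In the propanoyl member the carbonyl carbon is the atom attached to C4, with the carbonyl oxygen and the ethyl chain further off. In the cyclopropyl member one ring carbon is attached to C4, and the other two ring carbons are further off.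

A difference of 1.0 kcal/mol or less is too close to call; above that, the lower reaction energy is the more negative or less positive one; one definition serves both members: right-hand side less left-hand side, taken between the reactant and the product, each at its lowest located minimum; gas phase and electronic energy are common to the four reaction energies; the same structures, those optimised at B3LYP-D3(BJ)/def2-SVP, are used at both levels. The reaction energies at M06-2X/def2-TZVP are 1.0 kcal/mol (the cyclopropyl member) and 3.1 kcal/mol (the propanoyl member); the two differ by 2.1 kcal/mol, with the cyclopropyl member the lower. Taken at ωB97M-V/def2-TZVP, the reaction energy is 2.1 kcal/mol in the cyclopropyl member's case and 4.7 kcal/mol in the propanoyl member's; the difference comes to 2.6 kcal/mol, and the lower value belongs to the cyclopropyl member. The difference, the propanoyl member's reaction energy less the cyclopropyl member's, is what a formal exchange would cost or give: the propanoyl member's reaction forwards together with the cyclopropyl member's backwards. On going from M06-2X/def2-TZVP to ωB97M-V/def2-TZVP the reaction energy of the cyclopropyl member shifts by +1.1 kcal/mol, the one of the propanoyl member by +1.6 kcal/mol; the difference between the two changes by 0.5 kcal/mol, from +2.1 kcal/mol to +2.6 kcal/mol. In this class, where 155 pairs of 130 reactions are counted, one reaction energy shifts by 1.7 kcal/mol and a pair's difference by 0.3 kcal/mol (median sizes); in eight pairs out of ten the difference changes by 0.5 kcal/mol at most; a lower member is named at M06-2X/def2-TZVP in 96 pairs; at ωB97M-V/def2-TZVP that member stays lower in 83, gives way in none, and the call is too close in 13; this pair was itself counted for the class. On a further pair from this class, the difference at M06-2X/def2-TZVP is kept as the estimate at ωB97M-V/def2-TZVP, with 0.5 kcal/mol either way covering eight cases out of ten; of the 96 ranked pairs the ranking survives in 83; one reaction energy alone shifts by 1.7 kcal/mol in the median, at least double the 0.3 kcal/mol of a difference; whether either level is right in itself, these counts do not say. This pair's own difference changes by 0.5 kcal/mol between the two settings, within the rule's 0.5 kcal/mol; and the cyclopropyl member keeps the lower reaction energy from M06-2X/def2-TZVP to ωB97M-V/def2-TZVP.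

How often such an estimate holds was counted on some computed cases of the class; for further cases it may hold less often.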